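Student: My notes give several barriers for one and the same step. Which number is "the barrier", and what separates the others from it?

Tutor: Let us begin with what the structures show: `O=c1o[cH:4][cH:7][cH:6][c:3]1C(F)(F)F.OC[C:9]#[CH:5]>>O=C1O[C@H:4]2[CH:7]=[CH:6][C@:3]1(C(F)(F)F)[CH:5]=[C:9]2CO`. In the ring, C3 carries the trifluoromethyl group and is bonded to the ring's carbonyl carbon. C4 carries a hydrogen and is bonded to the ring oxygen. On the alkyne, C9 carries the hydroxymethyl group and C5 carries a hydrogen.

The step drawn here, read from left to right, is a Diels-Alder reaction of a 2-pyrone with an alkyne.

Two bonds form, C3-C5 and C4-C9, so the carbon with the trifluoromethyl group becomes joined to the hydrogen-bearing end of the alkyne, and the carbon beside the ring oxygen to the end with the hydroxymethyl group. C6-C7 rises to a double bond, C3-C6 and C4-C7 drop to single bonds, and C5-C9 drops from a triple to a double bond.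

Now for your question, which splits into three smaller ones. How high does this one saddle point stand? What happens to that height when we change the kind of energy? And what happens when we keep the geometries and change the level of theory?

Any energy needs a convention behind it. Barriers are counted from the separated molecules; unless something else is named they are given in electronic energy, in the gas phase, at ωB97M-V/def2-TZVP//B3LYP-D3(BJ)/def2-SVP. For this step, the calculation gives a 20.0 kcal/mol barrier in electronic energy above the separated molecules at ωB97M-V/def2-TZVP//B3LYP-D3(BJ)/def2-SVP in the gas phase.

From that bare electronic energy we can move through the kinds one at a time. Zero-point energy is the vibrational energy that a molecule keeps even in its lowest vibrational state. With that term included, the saddle point has a 20.9 kcal/mol barrier in electronic energy with zero-point energy above the separated molecules at ωB97M-V/def2-TZVP//B3LYP-D3(BJ)/def2-SVP in the gas phase. Going from electronic energy to electronic energy with zero-point energy at B3LYP-D3(BJ)/def2-SVP in the gas phase moves the barrier, counted from the separated molecules, by 0.9 kcal/mol, which counts as about the same.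

Enthalpy is the next kind, and here the calculation places a 20.3 kcal/mol barrier in enthalpy above the separated molecules at ωB97M-V/def2-TZVP//B3LYP-D3(BJ)/def2-SVP in the gas phase. Going from electronic energy to enthalpy at B3LYP-D3(BJ)/def2-SVP in the gas phase moves the barrier, counted from the separated molecules, by 0.3 kcal/mol, which counts as about the same.

Free energy comes after that, where the step shows a 34.2 kcal/mol barrier in free energy (harmonic, 1 atm) above the separated molecules at ωB97M-V/def2-TZVP//B3LYP-D3(BJ)/def2-SVP in the gas phase. Going from electronic energy to free energy (harmonic, 1 atm) at B3LYP-D3(BJ)/def2-SVP in the gas phase raises the barrier, counted from the separated molecules, by 14.2 kcal/mol.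

Treating the low modes after Grimme brings us to a 34.5 kcal/mol barrier in free energy (low modes after Grimme, 1 atm) above the separated molecules at ωB97M-V/def2-TZVP//B3LYP-D3(BJ)/def2-SVP in the gas phase. Then comes the standard state: the harmonic treatment has a 32.3 kcal/mol barrier in free energy (harmonic, 1 M) above the separated molecules at ωB97M-V/def2-TZVP//B3LYP-D3(BJ)/def2-SVP in the gas phase, and the treatment after Grimme has a 32.6 kcal/mol barrier in free energy (low modes after Grimme, 1 M) above the separated molecules at ωB97M-V/def2-TZVP//B3LYP-D3(BJ)/def2-SVP in the gas phase.

Now return to the electronic energy and vary the method alone. With the saddle point and the minima on both sides kept as optimised at B3LYP-D3(BJ)/def2-SVP, the barrier in electronic energy above the separated molecules in the gas phase comes to 15.0 kcal/mol at B3LYP-D3(BJ)/def2-SVP, 14.4 kcal/mol at B3LYP-D3(BJ)/6-31G(d), 20.0 kcal/mol at M06-2X/def2-TZVP, 18.6 kcal/mol at ωB97X-D/def2-SVP and 20.0 kcal/mol at ωB97M-V/def2-TZVP.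

Each of these can also be set beside the level of the geometry. In electronic energy in the gas phase, the change from B3LYP-D3(BJ)/def2-SVP to B3LYP-D3(BJ)/6-31G(d)//B3LYP-D3(BJ)/def2-SVP moves the barrier, counted from the separated molecules, by 0.6 kcal/mol, which counts as about the same. Next, in electronic energy in the gas phase, the change from B3LYP-D3(BJ)/def2-SVP to M06-2X/def2-TZVP//B3LYP-D3(BJ)/def2-SVP raises the barrier, counted from the separated molecules, by 5.0 kcal/mol. Then, in electronic energy in the gas phase, the change from B3LYP-D3(BJ)/def2-SVP to ωB97X-D/def2-SVP//B3LYP-D3(BJ)/def2-SVP raises the barrier, counted from the separated molecules, by 3.6 kcal/mol.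

And where does the step lead? The path has a -30.9 kcal/mol reaction energy in electronic energy between the minima at the two ends of the path at B3LYP-D3(BJ)/def2-SVP in the gas phase. The step shows a -35.6 kcal/mol reaction energy in electronic energy between the minima at the two ends of the path at ωB97M-V/def2-TZVP//B3LYP-D3(BJ)/def2-SVP in the gas phase.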